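`CC[C:2]1=[C:3](C(F)(F)F)[O:4][C:8](=[O:1])[C:7]1=[O:10]>>CC[C:2]([C:3](C(F)(F)F)=[O:4])=[C:7]=[O:10].[C-:8]#[O+:1]`

`FC(F)(F)[C:3]1=[C:2](Cl)[C:7](=[O:10])[C:8](=[O:1])[O:4]1>>[O+:1]#[C-:8].FC(F)(F)[C:3](=[O:4])[C:2](Cl)=[C:7]=[O:10]`

The pair shown is made of two reactions of a single class: from left to right as drawn, a loss of carbon monoxide from a furan-2,3-dione to an alpha-oxoketene each time.

Same in both the ethyl member and the chloro member: the left-hand side is one molecule, a five-membered ring of C2, C3, O4, C8 and C7, with a trifluoromethyl group on C3 and carbonyl groups at C7 and C8. The right-hand side is two molecules: carbon monoxide, made of C8 and O1, and an open-chain alpha-oxoketene, where C3 is a ketone carbon bearing O4 and C7 is the ketene carbon bearing O10. Gone on the right: O4-C8 and C8-C7 both break, so no ring remains. New on the right: C3-O4 rises to a double bond, C2-C7 rises to a double bond, and C8-O1 rises to a triple bond. C2-C3 drops to a single bond. The one group that is changed stands on C2: an ethyl group in the ethyl member, a chlorine atom in the chloro member. C2 is itself an atom whose bonds change, so on each side the group sits directly on such an atom: on the left on a ring carbon, on the right on the carbon between C3 and C7.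

Either member's reaction energy is a difference between the separate, relaxed molecules of the two sides: right-hand side less left-hand side; the reaction energies compared are electronic ones, from the single level B3LYP-D3(BJ)/def2-SVP; the same structures, those optimised in the gas phase, are used in both media; lower means more negative or less positive, and a lower member is named only where the two differ by more than 1.0 kcal/mol.

In the gas phase, 18.4 kcal/mol is computed as the reaction energy of the ethyl member, 20.5 kcal/mol as that of the chloro member; the two differ by 2.1 kcal/mol, with the ethyl member the lower.

In a conductor-like polarizable continuum model of toluene the ethyl member shows a reaction energy of 18.9 kcal/mol, the chloro member one of 20.9 kcal/mol: a difference of 2.0 kcal/mol, and the ethyl member lies lower.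

Run the chloro member's reaction forwards and the ethyl member's backwards, on paper: the energy of that exchange is the chloro member's reaction energy less the ethyl member's.

Between the gas phase and the conductor-like model of toluene the shifts in reaction energy are +0.5 kcal/mol for the ethyl member, +0.4 kcal/mol for the chloro member: the difference goes from +2.1 kcal/mol to +2.0 kcal/mol, a change of 0.1 kcal/mol.

For this class the count runs over 341 pairs, which draw on 235 reactions: one reaction energy shifts by 0.9 kcal/mol and a pair's difference by 0.2 kcal/mol (median sizes); in eight pairs out of ten the difference changes by 0.5 kcal/mol at most; a lower member can be named in the gas phase in 196 pairs: in the conductor-like model of toluene the same member is lower in 190, the other in none, and the call is too close in 6; that count includes this pair.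

Looking ahead to the next pair of this class, the difference in the gas phase is kept as the estimate in the conductor-like model of toluene, with 0.5 kcal/mol either way covering eight cases out of ten; the ranking is kept in 190 of 196 ranked pairs; for a single reaction energy the median shift is 0.9 kcal/mol, two times the difference's 0.2 kcal/mol or more; agreement between the two settings is counted; the accuracy of the continuum model is a separate matter.

This pair's own difference changes by 0.1 kcal/mol between the two settings, within the rule's 0.5 kcal/mol; the ranking is the same both times: the ethyl member lies lower in the gas phase and in the conductor-like model of toluene.

How often such an estimate holds was counted on some computed cases of the class; for further cases it may hold less often.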